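Look at what is drawn, and start with the groups around the reacting atoms: `C1C[C:6](=[O+:9][O-:5])C1.COC(=O)CC[NH2:2]>>COC(=O)CC[NH:2][C:6]1([O:9][OH:5])CCC1`. Partner A is `[O-:5][O+:9]=[C:6]1CCC1`, which bears O5, C6 and O9, and partner B is `COC(=O)CC[NH2:2]`, which bears N2 and H2. Partner A contains a four-membered ring of carbons. One ring carbon, C6, carries a double bond to O9; O9 bears a positive formal charge and is joined to O5, which bears a negative one. In partner B, N2 carries two hydrogens and stands at the end of a two-carbon chain that leads to the ester group.

What has to change? As drawn, from left to right, this step is an addition of an N-H bond across a carbonyl oxide. Two bonds form, C6-N2 and O5-H2, and one breaks, N2-H2. C6-O9 drops to a single bond. The product therefore has C6 joined to N2 and to O9, with an O-O-H end on the former carbonyl oxide.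

That leaves open questions. Does the nitrogen attach to C6 while H2 is still on N2? Which partner gives electrons to the other? What does it cost to bend each one into shape? And how high is the barrier?

Go to the geometry. The bond that must break begins with N2-H2 measuring 1.03 Å at the reactant end of the path. The saddle point shows 2.22 Å for C6-N2 and 1.95 Å for O5-H2 and 1.04 Å for N2-H2 at the transition state. The finished bonds come to C6-N2 measuring 1.43 Å at the product end of the path and O5-H2 measuring 0.98 Å.

A word on terms: by bond order is meant the Wiberg bond order in the IAO basis, by charge the IAO charge, at B3LYP-D3(BJ)/def2-SVP. How far has each bond come? Take the new bond at carbon: C6-N2 has covered 21% of the way to its product bond order at the transition state. On the hydrogen's side, O5-H2 has covered 5% of the way to its product bond order, and N2-H2 has covered 5% of the way to its product bond order. Comparing the two bonds at nitrogen, C6-N2 is further along than N2-H2 at the transition state. Where does the saddle point lie between reactant and product? The three forming and breaking bonds have made 10% of their change in bond order on average at the transition state, and the transition state is early.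

Who gives electrons? In the calculation, partner B has given up 0.12 e of charge at the transition state, and partner A has taken up 0.12 e of charge at the transition state. Turning to the frontier orbitals, the gap from the HOMO of partner B to the LUMO of partner A at B3LYP-D3(BJ)/def2-SVP, 4.3 eV, is smaller than the gap from the HOMO of partner A to the LUMO of partner B at B3LYP-D3(BJ)/def2-SVP, 6.1 eV.

Now you need energies. The level is ωB97M-V/def2-TZVP//B3LYP-D3(BJ)/def2-SVP in the gas phase, the energies are given in electronic energy and a barrier is counted from the separated molecules, unless something else is named. What does the bending cost? Here, the electronic distortion energy of partner B at B3LYP-D3(BJ)/def2-SVP in the gas phase, 3.5 kcal/mol, is smaller than that of partner A, 7.4 kcal/mol. Between the bent partners the calculation finds an electronic interaction energy of -24.8 kcal/mol between the two distorted partners at the transition state at B3LYP-D3(BJ)/def2-SVP in the gas phase.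

So how high is the step? You get a barrier of -9.2 kcal/mol at ωB97M-V/def2-TZVP//B3LYP-D3(BJ)/def2-SVP in the gas phase, in electronic energy, above the separated molecules. From the other starting point, the climb comes out as a barrier of 2.1 kcal/mol at ωB97M-V/def2-TZVP//B3LYP-D3(BJ)/def2-SVP in the gas phase, in electronic energy, above the complex of the two partners. The separated molecules first bind to a complex that lies 11.3 kcal/mol below them; the saddle point lies above that complex and below the separated molecules: hence the minus sign.

Where does the step end? It closes with a reaction energy of -52.9 kcal/mol at ωB97M-V/def2-TZVP//B3LYP-D3(BJ)/def2-SVP in the gas phase, in electronic energy, between the separate, relaxed molecules of the two sides.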